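On seeing `C[C:5](=O)[C:2](O)(O)[C:9](=[O:6])O` beside `C[C:5](=O)[O:6][C:9](O)=[C:2](O)O`, the forecaster thought of an acyl group handed over within one molecule. The drawn structures show what has to happen. C5 is the carbonyl carbon of the acetyl group, and in the reactant it is bonded to C2, the carbon that bears two hydroxyl groups. C2 is also bonded to C9, the carbon of the carboxylic acid group, and O6 is the carbonyl oxygen on C9. In the product the acetyl group sits on O6. The bond C2-C5 breaks and the bond C5-O6 forms. In the drawing C2-C9 rises to a double bond, and C9-O6 drops to a single bond. The reacting atoms C5, C2, C9 and O6 make up a ring of four atoms at the transition state.

The forecaster pictured a polar course of events. It reasoned that C2 would keep the electron pair of the stretching bond and would pass it on toward C9. It reasoned that C5 would become electrophilic and would be captured by a lone pair on O6. For the barrier the forecaster argued from three points. The four-membered arrangement was expected to be costly. The overlap between the breaking and the forming bond was expected to be poor. The forecaster thought that a medium free of solvent would offer nothing to steady the separating charge. For the geometry the forecaster reasoned that breaking and forming should run roughly in parallel, since the same acyl carbon takes part in both. The bond from C5 to C2 should then be stretched beyond a single bond, and the contact from C5 to O6 should be partly made. A saddle point placed centrally between the two ends of the path was expected.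

The geometry comes first among the computed results. In the optimised reactant the bond to be given up appears with C2-C5 measuring 1.56 Å at the reactant end of the path. The saddle point, marked by a single imaginary frequency of 576i cm-1, has C2-C5 measuring 2.08 Å at the transition state. For this distance, the forecast of 2.05 Å for C2-C5 came out 0.03 Å too short, which counts as a hit. The new contact is found with C5-O6 measuring 1.67 Å, on its way to C5-O6 measuring 1.39 Å at the product end of the path. The blind forecast of 1.85 Å for C5-O6 at the transition state came out 0.18 Å too long. In the motion across the saddle point both bonds take part: C5-O6 makes up 63% of the stretching of the two forming and breaking bonds in the imaginary mode, and C2-C5 makes up 37% of the stretching of the two forming and breaking bonds in the imaginary mode.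

How far the electrons have moved is the next question, and it needs a convention: by bond order is meant the Wiberg bond order in the IAO basis, by charge the IAO charge, at B3LYP-D3(BJ)/def2-SVP. The calculation finds a C5-O6 bond order of 0.56 at the transition state and a C2-C5 bond order of 0.36. The two bonds that only change their order stand at a C2-C9 bond order of 1.16 and a C9-O6 bond order of 1.24. Put as progress, C5-O6 has covered 57% of the way to its product bond order, and C2-C5 has covered 61% of the way to its product bond order. On average the two forming and breaking bonds stand at 59% of their change in bond order. Along the path the bonds change in one stage. On the place of the saddle point along the path, the blind forecast that the transition state would be central holds: the saddle point is central.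

The charges on the atoms of the migrating bond can be followed from the reactant to the saddle point. The acyl carbon is C5 with C5 with a charge of 0.39 e at the reactant end of the path and then C5 with a charge of 0.41 e at the transition state. The receiving oxygen goes from O6 with a charge of -0.45 e at the reactant end of the path to O6 with a charge of -0.42 e at the transition state. The carbon left by the acetyl group goes from C2 with a charge of 0.32 e at the reactant end of the path to C2 with a charge of 0.28 e at the transition state.

The energies remain, and they too need a convention: barriers are counted from the minimum at the reactant end of the path; unless something else is named they are given in electronic energy, in the gas phase, at ωB97M-V/def2-TZVP//B3LYP-D3(BJ)/def2-SVP. Across the whole step the computation yields a reaction energy in electronic energy between the minima at the two ends of the path at ωB97M-V/def2-TZVP//B3LYP-D3(BJ)/def2-SVP in the gas phase that comes to 26.3 kcal/mol. The climb to the four-membered saddle point comes out as a 58.8 kcal/mol barrier in electronic energy above the minimum at the reactant end of the path at ωB97M-V/def2-TZVP//B3LYP-D3(BJ)/def2-SVP in the gas phase. Regarding this height, the blind forecast of 38.0 kcal/mol for the barrier in electronic energy above the minimum at the reactant end of the path at ωB97M-V/def2-TZVP//B3LYP-D3(BJ)/def2-SVP in the gas phase came out 20.8 kcal/mol too low.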